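Let us begin with what the forecaster can see: the drawn structures and the bonds that change. What it cannot see is any number from the calculation. We put the same drawing on the board: `[Cl:2][c:4]1c2c(nc(n1)N)nn(c2)CC(C)(C)C.[O-:5][c:8]1ccccc1>>c12nc(n[c:4](c1cn(CC(C)(C)C)n2)[O:5][c:8]1ccccc1)N.[Cl-:2]`

What happens here is an attack of an anion at an aromatic carbon that bears a halogen.

Look at the substrate, `CC(C)(Cn1cc2c(nc(n[c:4]2[Cl:2])N)n1)C`. A six-membered ring with two nitrogens is fused to a five-membered ring with two nitrogens, and an amino group stands on the carbon between the two nitrogens of the six-membered ring. C4 bears Cl2. In the phenoxide, `c1[c:8](cccc1)[O-:5]`, O5 is bonded to C8 and carries the negative charge. Between reactants and products C4-O5 forms and C4-Cl2 breaks.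

What can one say from this alone? The forecaster reasoned that the ring nitrogens and the fused ring should activate C4 and take up charge. The forecaster expected the amino group to dampen that electrophilicity. The forecaster judged the phenoxide to be a weak oxygen nucleophile, and it expected chloride to be a good leaving group. The forecaster pictured a single transition state with bond making and bond breaking overlapping. The forecaster reasoned that the attraction between the partners should be partly given up at that transition state. The forecaster expected the amino donor and the weak nucleophile to push the barrier above that of a bare activated ring. The forecaster expected C4-O5 at the saddle point to be clearly longer than in the product. The forecaster expected C4-Cl2 to be stretched there, since the ring should absorb charge and chloride departure should only be beginning.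

Now we turn to the calculation. The source of both geometries and energies is a neural network potential, OrbMol v2. The scale is gas-phase electronic energy, from the complex of both partners.

The step carries a reaction energy that comes to -36.7 kcal/mol from the first minimum to the last, where the products lie together as one complex. And what is the barrier? The calculation gives a barrier that comes to 5.0 kcal/mol. The blind forecast of 16.0 kcal/mol for the barrier ended up 11.0 kcal/mol too high. A single arrangement and conformer of the partners was followed, and a lower one may exist.

Now the new bond. We write C4-O5 at 1.35 Å at the end of the path on the board, and beside it C4-O5 at 1.93 Å at the transition state. The forecast of 1.85 Å for C4-O5 lay 0.08 Å too short.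

GFN2-xTB provided charges and Wiberg bond orders. The same picture has a bond order of 0.35 for C4-O5 at the saddle, and beside it stands a bond order of 1.24 for C8-O5.

On the chlorine side the saddle point carries a bond order of 0.89 for C4-Cl2. For the lengths we set down C4-Cl2 at 1.74 Å at the path's start and C4-Cl2 at 1.78 Å at the saddle. The guess of 2.10 Å for C4-Cl2 lay 0.32 Å too long. The potential mimics ωB97M-V in def2-TZVPD. The energy of the saddle point was lowered by three tenths of a kcal/mol, to agree with DFT on related steps.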